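Question: which bonds change in `Br[C:7]#[N+:4][O-:8].C1C[C:6](=[O:3])C1>>Br[C:7]1=[N:4][O:8][C:6]2(CCC2)[O:3]1`, and where does the barrier of this step stand within its class?

As drawn, from left to right, this step is a 1,3-dipolar cycloaddition of a nitrile oxide to a carbonyl group.

Two bonds have to be made, C7-O3 and O8-C6, and no bond is broken outright. C7-N4 drops from a triple to a double bond, and O3-C6 drops to a single bond. One reactant is bromonitrile oxide: C7 carries the bromine atom and is triply bonded to N4, which bears the positive formal charge, and N4 carries O8, which bears the negative one. The other reactant is cyclobutanone, a four-membered ring ketone in which the carbonyl carbon C6 carries O3 and stands between two methylene groups. In the product, C7, N4, O8, C6 and O3 make up a five-membered ring, which shares C6 with the four-membered ring as a spiro centre, and the formal charges are gone.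

No structure was relaxed in a solvent model: each such model acts on the gas-phase geometries as they are; every barrier here is an electronic energy at B3LYP-D3(BJ)/def2-SVP; the zero of every barrier is the separated molecules. In the gas phase this step's barrier is 10.6 kcal/mol; in a conductor-like polarizable continuum model of toluene it is 12.5 kcal/mol, and the shift is +1.9 kcal/mol. With 72 steps of this class counted, the median of the shifts is +1.5 kcal/mol, and +1.2 kcal/mol to +1.9 kcal/mol is the span of eight in ten; this step belongs to those counted and lies at the upper edge of that span. Turning to a further step of this class, its barrier in the gas phase plus 1.5 kcal/mol stands for the one in the conductor-like model of toluene, in most cases within 0.4 kcal/mol (so far does the span reach from its median); the margin speaks of the shift alone and leaves open whether the continuum model is right. This step's barrier by the rule is 10.6 kcal/mol plus 1.5 kcal/mol, which is 12.1 kcal/mol; in the conductor-like model of toluene the calculation finds 12.5 kcal/mol, and that leaves 0.4 kcal/mol, inside the margin; the barrier in the gas phase, left as it is, lies 1.9 kcal/mol from the value computed in the conductor-like model of toluene.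

How often such an estimate holds was counted on some computed cases of the class; for further cases it may hold less often.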